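With labels on the reacting heavy atoms, `O[CH:11]=[O:1].C[C:4](C)=[CH:6]N>>C[C:4]1(C)[O:1][CH:11](O)[CH:6]1N` is the first reaction and `[H]/N=C(\C)N=[C:3]=[CH2:9].[H][H]>>[H]/N=C(C)/N=[CH:3]/[CH3:9]` is the second reaction.

The first reaction starts from formic acid, `O[CH:11]=[O:1]`, and from an alkene that bears an amino group, `C[C:4](C)=[CH:6]N`. In the acid, C11 carries a hydrogen and a hydroxyl group and is doubly bonded to O1. In the alkene, C4 carries two methyl groups, C6 carries the amino group and a hydrogen, and the double bond joins C4 to C6.

Two bonds form in the drawing. C6-C11 joins the carbon of the acid to the alkene carbon with the amino group, and C4-O1 joins the doubly bonded oxygen of the acid to the alkene carbon with the methyl groups. C4-C6 drops to a single bond, and C11-O1 drops to a single bond.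

What stands at the end is `C[C:4]1(C)[O:1][CH:11](O)[CH:6]1N`, a ring that runs C4, O1, C11, C6 and back to C4. It holds one oxygen and three carbons, and neither starting structure holds a ring. The two methyl groups stay on C4, the hydroxyl group stays on C11 and the amino group stays on C6. C11 ends with four single bonds: to its hydrogen, to the hydroxyl oxygen, to O1 and to C6. The drawn product has no double bond left. At the transition state of the calculation, the reacting atoms C4, C6, C11 and O1 form a ring of four atoms.

All barriers here stand at ωB97M-V/def2-TZVP on geometries from B3LYP-D3(BJ)/def2-SVP in the gas phase; each barrier is counted from the separated molecules. Temperature 298.15 K; zero-point and thermal terms from a frequency calculation at B3LYP-D3(BJ)/def2-SVP. For the first reaction, in kcal/mol: 53.4 in electronic energy, 53.7 with zero-point energy, 53.0 as an enthalpy, 66.1 as a free energy (harmonic, 1 atm), 64.3 as a free energy (low modes after Grimme, 1 M).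

The second reaction starts from a ketenimine, `[H]/N=C(\C)N=[C:3]=[CH2:9]`, and from the hydrogen molecule, `[H][H]`. In the ketenimine a nitrogen is doubly bonded to C3, and C3 is doubly bonded to C9, a methylene end. The same nitrogen is bonded to a carbon that carries a methyl group and an imine nitrogen with its hydrogen. In the hydrogen molecule, Ha and Hb are joined by a single bond.

Two bonds form here, C9-Hb and C3-Ha, and Ha-Hb breaks. C9-C3 drops to a single bond. The atoms of the hydrogen molecule part company and end on neighbouring carbons.

The product is `[H]/N=C(C)/N=[CH:3]/[CH3:9]`. C9 now bears three hydrogens and has become a methyl group. C3 bears Ha and stays doubly bonded to the nitrogen, and a new imine stands where the chain of two double bonds stood. The carbon with the methyl group and the imine nitrogen stands unaltered in the drawing. The product is an open chain with no ring in it. The optimised transition state has a ring of four atoms, made up of C3, C9, Hb and Ha.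

For the second reaction, in kcal/mol: 56.9 in electronic energy, 59.8 with zero-point energy, 58.0 as an enthalpy, 67.1 as a free energy (harmonic, 1 atm), 65.0 as a free energy (low modes after Grimme, 1 M).

From 1 atm to 1 M both free-energy barriers fall by 1.9 kcal/mol at 298.15 K (RT ln 24.46): in each reaction two molecules become one saddle point. The low modes' treatment after Grimme moves the first reaction's barrier by +0.1 and the second's by -0.2 kcal/mol in the last step, apart from the standard state.

In each drawing a carbon-carbon double bond takes on two new bonds, one at each of its carbons. In each drawing, too, every atom that goes in stands in the product. What brings the new bonds is a carbon-oxygen double bond in the first reaction, and its two atoms stay joined in the ring. In the second reaction a bond between hydrogens brings them, and its two atoms end apart. The first product is a ring of four atoms with a hydroxyl group and an amino group on it, and the second product is a chain that holds two imine groups.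

Side by side, with an eye on the bonds to hydrogen, in the second reaction a hydrogen is among the atoms whose bonds form or break, in the first reaction none is; both start from two molecules and end as one; the two are paired because their electronic barriers lie within 5.0 kcal/mol, their heavy atoms within three, they share no molecule and are not of one class. In electronic energy the second reaction's barrier is the higher by 3.5 kcal/mol; in free energy (low modes after Grimme, 1 M) the two lie within 1.0 kcal/mol of each other: the gap has closed to within that mark. Step by step, the first reaction's barrier less the second's changes by -2.6 with zero-point energy, by +1.1 on the way to enthalpy, by +4.0 on the way to free energy and by +0.3 kcal/mol in the last step: together +2.8 kcal/mol, from -3.5 kcal/mol in electronic energy to -0.7 kcal/mol in free energy (low modes after Grimme, 1 M); a plus raises the first reaction's barrier against the second's. The largest of the four parts is that of the step to free energy; in 42 of every 100 pairs of this kind (a hydrogen at the changing bonds in one reaction alone; both from two molecules to one) chosen as this one is, computed alike, in which one step leads at all, the same step leads; the step to free energy and zero-point energy pull against each other. From enthalpy to free energy (harmonic, 1 atm) the first reaction's barrier shifts by +13.1 and the second reaction's by +9.1 kcal/mol; 4.0 kcal/mol lies between the two steps, and the higher one is the first reaction's. The first reaction: translation +10.7, rotation +5.5, vibrations -3.1 kcal/mol: together the step of +13.1 kcal/mol from enthalpy to free energy (harmonic, 1 atm). The second reaction: translation +8.3, rotation +0.9, vibrations -0.1 kcal/mol: together the step of +9.1 kcal/mol from enthalpy to free energy (harmonic, 1 atm). The gap between the two steps comes from the motion of whole molecules (translation and rotation), 7.0 kcal/mol; 3.0 kcal/mol of it is taken back by the vibrations; the larger of the two differences comes from the motion of whole molecules in 82 of 100 pairs of this kind in which this step leads. In this pair the two zero-point steps stand the other way round; in 67 of 100 pairs of this kind the zero-point step is the lower where a hydrogen is among the atoms whose bonds form or break; this share is counted over all pairs of the kind, and asks only which zero-point step is the lower.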